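`CS[C:2](=[S:3])[O:4][C:8]1(C(=O)C(F)(F)F)CC[CH2:5]1`

The bonds that have to be made and broken are H5-S3, H5-C5 and C8-O4, and they stand in this reaction: `CS[C:2](=[S:3])[O:4][C:8]1(C(=O)C(F)(F)F)CC[CH2:5]1>>CS[C:2]([SH:3])=[O:4].O=C(C(F)(F)F)[C:8]1=[CH:5]CC1`. The step drawn here, read from left to right, is a Chugaev elimination.

The left side is one molecule, `CS[C:2](=[S:3])[O:4][C:8]1(C(=O)C(F)(F)F)CC[CH2:5]1`, and the right side is two, `CS[C:2](=[O:4])[SH:3]` and `O=C([C:8]1=[CH:5]CC1)C(F)(F)F`. In the starting material, C2 is the centre of the sulfur end: it holds a methylthio group, a double bond to S3 and a single bond to O4. O4 ties that end to C8, a carbon of a four-membered ring. C8 holds no hydrogen; its four neighbours are O4, C5, a ring methylene carbon and the carbon of a ketone carbonyl, and that ketone ends in a trifluoromethyl group. C5 stands beside C8 in the ring, a methylene carbon with H5 as one of its two hydrogens.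

H5 passes from C5 to S3: H5-S3 forms and H5-C5 is lost. C8-O4 breaks, which cuts the molecule in two. C5-C8 rises to a double bond. O4-C2 rises to a double bond, and C2-S3 drops to a single bond. The reacting atoms H5, S3, C2, O4, C8 and C5 form a ring of six atoms at the transition state. On the right, S3 is a thiol sulfur on C2, beside the new carbonyl oxygen O4. The other product is a cyclobutene: C5 holds one hydrogen, and C8 holds the ketone carbonyl carbon.

Each reaction energy is taken between the separate, relaxed molecules of the two sides; one set of geometries, optimised at B3LYP-D3(BJ)/def2-SVP, serves both levels; electronic energies in the gas phase are used throughout. This step's reaction energy reads 15.3 kcal/mol at B3LYP-D3(BJ)/def2-SVP and 13.1 kcal/mol at ωB97M-V/def2-TZVP: a shift of -2.2 kcal/mol. In this class, with 224 steps counted, the shift has a median of -2.2 kcal/mol, eight of ten from -3.4 kcal/mol to -0.6 kcal/mol; not among those counted, this step lies inside that span. For a further step of this class, the estimate of the reaction energy at ωB97M-V/def2-TZVP is the value at B3LYP-D3(BJ)/def2-SVP less 2.2 kcal/mol, with a margin of 1.6 kcal/mol, as far as that span reaches from the median; the margin tells how well the one level can stand in for the other in this class, not how accurate either is; a margin of more than half the median (1.6 kcal/mol on 2.2 kcal/mol) leaves the sign of the shift settled in eight cases of ten and its size open between -3.4 kcal/mol and -0.6 kcal/mol: what carries over is which way, not how far. Worked on this step, 15.3 kcal/mol less 2.2 kcal/mol makes 13.1 kcal/mol: the value at ωB97M-V/def2-TZVP, to the tenth; the rule aside, 2.2 kcal/mol separates the value at B3LYP-D3(BJ)/def2-SVP from the value at ωB97M-V/def2-TZVP.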